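`C[C:2]1=[CH:6][C@@H:5]2[C:9](=O)[O:8][C@H:1]1[CH:4]=[C:11]2c1cccs1`

A methyl group sits on C2, next to the bridgehead C1, and a thiophene ring sits on C11, next to the bridgehead C5, in the step `C[C:2]1=[CH:6][C@@H:5]2[C:9](=O)[O:8][C@H:1]1[CH:4]=[C:11]2c1cccs1>>C[c:2]1[cH:6][cH:5][c:11](-c2cccs2)[cH:4][cH:1]1.O=[C:9]=[O:8]`. The step drawn here, read from left to right, is a retro-Diels-Alder loss of carbon dioxide from the bicyclic adduct of a 2-pyrone and an alkyne. The reactant is a bicyclic lactone: a six-membered carbocycle spanned by a bridge that consists of one ester group. Each bridgehead carries one hydrogen and is a stereocentre as drawn. C1 holds the ring oxygen O8 of the ester group, and C5 holds its carbonyl carbon C9. C1 and C5 lie opposite each other in the carbocycle, and the two atoms of the bridge link them. The product side has two molecules: a benzene ring bearing the methyl group and the thiophene ring para to each other, and carbon dioxide. Reactant and products hold the same atoms, and the step uses no reagent. Two bonds break, C5-C9 and C1-O8, and the bridge becomes carbon dioxide, in which O8-C9 rises to a double bond. No pair of atoms unbonded in the reactant is bonded on the product side. The six carbons of the carbocycle become the benzene ring. C5-C6, C5-C11, C2-C1 and C1-C4, single as drawn in the reactant, gain double-bond character. C6-C2 and C11-C4, double as drawn in the reactant, become bonds of the benzene ring. The two stereocentres are gone in the product. Each reaction energy is the difference between the separate, relaxed molecules of the two sides: what the product side has, less what the reactant side has; in this class one molecule becomes two; energies, geometries and harmonic frequencies alike come from B3LYP-D3(BJ)/def2-SVP, gas phase; free energies are for ideal gases at 298.15 K, each species at 1 atm. In electronic energy the reaction energy is -44.1 kcal/mol, in free energy -58.5 kcal/mol: this step's correction comes to -14.4 kcal/mol. -13.1 kcal/mol is the entropy term by itself: splitting one molecule into two trades vibration for translation and rotation; beside the entropy term stands -1.3 kcal/mol of zero-point energy and thermal enthalpy. Whatever the class, over 8,144 computed steps in which one molecule becomes two, the largest with 24 non-hydrogen atoms, the middle one of the corrections is -15.1 kcal/mol; four in five stay between -17.1 kcal/mol and -13.3 kcal/mol; a step of an unknown class can go by this: take 15.1 kcal/mol off its electronic reaction energy, give or take 2.0 kcal/mol. The margin is too narrow for some kinds of splitting, though, which take off about 18 kcal/mol. The 367 steps counted for this class have their median correction at -13.5 kcal/mol, and four in five of the corrections lie between -14.4 kcal/mol and -12.9 kcal/mol; this step lies at the lower end of that range. On a further step of the class the estimate of the reaction energy in free energy is its electronic reaction energy less 13.5 kcal/mol, give or take 0.9 kcal/mol (how far that range reaches from its median); the margins told here describe the correction's spread, not the reaction energy's accuracy. The coarser rule, worked on this step, gives -59.2 kcal/mol where the calculation has -58.5 kcal/mol: 0.7 kcal/mol apart, inside the coarser rule's margin of 2.0 kcal/mol. The class's rule yields -44.1 kcal/mol less 13.5 kcal/mol, that is -57.6 kcal/mol, and leaves 0.9 kcal/mol to the computed -58.5 kcal/mol: inside the class's margin of 0.9 kcal/mol; the nearer estimate is the coarser one.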